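What can be taken on trust before any calculation? Only what is drawn. The three-atom partner `[CH:8]#[N+:4][NH-:3]` has nothing on its reacting ends but hydrogen: one on C8 and one on N3, with N4 between them carrying the formal positive charge and N3 the formal negative one. The alkyne `COc1ccccc1C[C:7]#[CH:1]` has a hydrogen on C1. On C7 it has a methylene group, and that group leads to a benzene ring with a methoxy group on the neighbouring ring carbon.

What has to be settled, then, is which end of the one partner meets which carbon of the other. Two bonds form in either case, and a five-membered ring closes. The substituted carbon at nitrogen path runs `[CH:8]#[N+:4][NH-:3].COc1ccccc1C[C:7]#[CH:1]>>COc1ccccc1C[c:7]1[nH:3][n:4][cH:8][cH:1]1`, and in it C8-C1 and N3-C7 form. The substituted carbon at carbon path runs `[CH:8]#[N+:4][NH-:3].COc1ccccc1C[C:7]#[CH:1]>>COc1ccccc1C[c:7]1[cH:8][n:4][nH:3][cH:1]1`, and in it C8-C7 and N3-C1 form. The atoms are the same; the pairing differs.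

What did the structures alone seem to promise? The forecaster reasoned that C8 would carry the larger frontier coefficient and would be the more nucleophilic end. It reasoned that C1 would be the more accessible alkyne carbon and that the benzyl group would shield C7. The forecaster expected that joining C8 to C1 and N3 to C7 would give the better overlap. The forecaster expected that the substituted carbon at nitrogen path would have the lower barrier.

Energies are given in electronic energy at ωB97M-V/def2-TZVP//B3LYP-D3(BJ)/def2-SVP in the gas phase and a barrier is counted from the separated molecules, unless something else is named. On the two barriers, the blind forecast that the substituted carbon at nitrogen path would have the lower barrier does not hold: the barrier in electronic energy above the separated molecules at ωB97M-V/def2-TZVP//B3LYP-D3(BJ)/def2-SVP in the gas phase on the substituted carbon at nitrogen path, 8.2 kcal/mol, and that on the substituted carbon at carbon path, 9.2 kcal/mol, are about the same.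

What do the saddle points themselves look like? The reacting atoms form a ring of five atoms on each path. One saddle point shows lengths of 2.30 Å for C8-C1 and 2.46 Å for N3-C7 at the transition state of the substituted carbon at nitrogen path. The other shows lengths of 2.31 Å for C8-C7 and 2.40 Å for N3-C1 at the transition state of the substituted carbon at carbon path.

Can the barriers separate the paths? The gap between them is the number needed. The barrier in electronic energy above the separated molecules at ωB97M-V/def2-TZVP//B3LYP-D3(BJ)/def2-SVP in the gas phase of the substituted carbon at carbon path and that of the substituted carbon at nitrogen path lie 0.9 kcal/mol apart, which counts as about the same. The substituted carbon at nitrogen path and the substituted carbon at carbon path lie too close to name a winner.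

Are the transition states at least built differently? Lengths alone leave open how the bonding is shared out. By bond order is meant the Wiberg bond order in the IAO basis, by charge the IAO charge, at B3LYP-D3(BJ)/def2-SVP. Does either path close one new bond in advance of the other? C8-C1 and N3-C7 are about equally far along at the transition state of the substituted carbon at nitrogen path, and at the transition state of the substituted carbon at carbon path, C8-C7 and N3-C1 are about equally far along. And where on the path does each saddle point stand? The transition state is early in both paths.

What about the charges? At the ends of the three-atom partner, the two paths are about the same in the charge on C8 and the charge on N3, all at the transition state. That leaves the alkyne carbons, where the paths can be set side by side. The calculation finds C1 with a charge of -0.25 e at the transition state of the substituted carbon at nitrogen path and C7 with a charge of -0.01 e. Next to these stand C7 with a charge of -0.05 e at the transition state of the substituted carbon at carbon path and C1 with a charge of -0.22 e.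

The products, `COc1ccccc1Cc1ccn[nH]1` and `COc1ccccc1Cc1cn[nH]c1`, still have to be weighed against the starting molecules. For these two, the reaction energy in electronic energy between the separate, relaxed molecules of the two sides at ωB97M-V/def2-TZVP//B3LYP-D3(BJ)/def2-SVP in the gas phase on the substituted carbon at nitrogen path, -113.1 kcal/mol, is lower than that on the substituted carbon at carbon path, -109.4 kcal/mol.

How do the two barriers look by the method that gave the geometries? The barrier in electronic energy above the separated molecules at B3LYP-D3(BJ)/def2-SVP in the gas phase on the substituted carbon at carbon path, 6.3 kcal/mol, is higher than that on the substituted carbon at nitrogen path, 4.8 kcal/mol.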